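`CC(C)[C:2]1=[CH:4][C@@H:3](C)[S:5](=O)(=O)[CH2:6]1`

Start with what the drawing can vouch for, as it holds no energy and no distance. The ring of the sulfone has five atoms. It runs C2, C4, C3, S5, C6 and back to C2. S5 bears two oxygens and is bonded to two carbons. One of these, C6, is a bare methylene. The other, C3, carries a methyl group and one hydrogen. Beside C3 stands C4, a ring carbon with one hydrogen, joined by a double bond to C2, and C2 carries the isopropyl group.

Which bonds have to change? One path is `CC(C)[C:2]1=[CH:4][C@@H:3](C)[S:5](=O)(=O)[CH2:6]1>>CC(C)[C:2](/[CH:4]=[CH:3]\C)=[CH2:6].O=[S:5]=O`. The other is `CC(C)[C:2]1=[CH:4][C@H:3](C)[S:5](=O)(=O)[CH2:6]1>>CC(C)[C:2](/[CH:4]=[CH:3]/C)=[CH2:6].O=[S:5]=O`. On each of them two bonds break, C3-S5 and C6-S5, and sulfur dioxide leaves. C3-C4 rises to a double bond, C2-C6 rises to a double bond, and C4-C2 drops to a single bond. The list of bonds is the same for both. The names differ: the Z-alkene path and the E-alkene path. The two paths are drawn from mirror images of the sulfone, but either enantiomer can take either path.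

What could tell two such paths apart before any calculation? The forecaster pictured the methyl group on C3 turning outward on the E-alkene path and inward on the Z-alkene path. The forecaster reasoned that the inward methyl would press toward the hydrogens on C6 and, mistakenly, toward the isopropyl group on C2, which in fact points away from that methyl as the ring opens. The forecaster expected that this contact would have to be paid for at the transition state. The outward methyl was thought to meet almost nothing. The forecaster assumed that the two paths would be alike electronically. The forecaster expected that the E-alkene path would have the lower barrier. It guessed a definite size for the gap as well.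

Barriers are counted from the reactant at its lowest located minimum; unless something else is named they are given in electronic energy, in the gas phase, at ωB97M-V/def2-TZVP//B3LYP-D3(BJ)/def2-SVP. On the order of the two barriers, the blind forecast that the E-alkene path would have the lower barrier holds: the barrier in electronic energy above the reactant at its lowest located minimum at ωB97M-V/def2-TZVP//B3LYP-D3(BJ)/def2-SVP in the gas phase on the E-alkene path, 33.6 kcal/mol, is lower than that on the Z-alkene path, 39.2 kcal/mol. The blind forecast of 3.0 kcal/mol for the gap by which the E-alkene path would lie below the other, both barriers taken in electronic energy above the reactant at its lowest located minimum at ωB97M-V/def2-TZVP//B3LYP-D3(BJ)/def2-SVP in the gas phase, came out 2.6 kcal/mol too small.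

Heights alone leave open what each transition state looks like. How far has sulfur moved from its two carbons at the top of each path? The bond orders are of Wiberg's kind, in the IAO basis, at B3LYP-D3(BJ)/def2-SVP. The optimised geometry of one saddle point has 2.46 Å for C3-S5 and 2.23 Å for C6-S5 at the Z-alkene transition state, and C6-S5 stands at 51% of its change in bond order. Its rival has 2.45 Å for C3-S5 and 2.15 Å for C6-S5 at the E-alkene transition state, and C6-S5 stands at 45% of its change in bond order. Where on the path do these two structures stand? The transition state is central in both paths.

With the geometries in hand, the energies can be put to one more test. The gap between the two paths comes next: the barrier in electronic energy above the reactant at its lowest located minimum at ωB97M-V/def2-TZVP//B3LYP-D3(BJ)/def2-SVP in the gas phase of the Z-alkene path lies 5.6 kcal/mol above that of the E-alkene path. The E-alkene path is favoured over the Z-alkene path, of the paths computed.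

What do the two saddle points share, and what is left to differ? The two paths are about the same in the C3-S5 distance and the share of its change in bond order that C3-S5 has made, all at the transition state. The remaining bond is C6-S5: C6-S5 at the E-alkene transition state, 2.15 Å, is shorter than that bond at the Z-alkene transition state, 2.23 Å, and the share of its change in bond order that C6-S5 has made at the Z-alkene transition state, 51%, is larger than that at the E-alkene transition state, 45%.

Does the barrier go along with the C6-S5 distance at the transition state?

In this pair the lower barrier in electronic energy above the reactant at its lowest located minimum at ωB97M-V/def2-TZVP//B3LYP-D3(BJ)/def2-SVP in the gas phase goes with the shorter C6-S5 distance at the transition state.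

The products come next, as separate molecules. The reaction energy in electronic energy between the separate, relaxed molecules of the two sides at ωB97M-V/def2-TZVP//B3LYP-D3(BJ)/def2-SVP in the gas phase on the Z-alkene path, 21.9 kcal/mol, is higher than that on the E-alkene path, 19.5 kcal/mol.

One question of method remains: what do the two barriers come to at the level of the geometries themselves? The barrier in electronic energy above the reactant at its lowest located minimum at B3LYP-D3(BJ)/def2-SVP in the gas phase on the Z-alkene path, 23.7 kcal/mol, is higher than that on the E-alkene path, 19.5 kcal/mol.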